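How far along its path does the saddle point of the step `CC(C)(C)[CH:7]=[C:3]=O.BrC=[C:1]=[O:2]>>CC(C)(C)[C@@H:7]1[C:3](=O)[O:2]/[C:1]1=C\Br` lie, and where does that stand among the steps of its class?

The tert-butyl group sits on C7, the end carbon of the ketene unit of tert-butylketene, and C7 also carries one hydrogen. C3, the central carbon of that ketene, bears its oxygen and no further group. Bromoketene has the chain O2, C1 and then an unlabelled carbon that carries one bromine and one hydrogen. The bromine therefore stands next to the reacting atom C1, on the neighbouring carbon, and C1 itself bears no substituent beyond O2 and that carbon.

The step drawn here, read from left to right, is a [2+2] cycloaddition of two ketenes to a 4-alkylidene beta-lactone (the diketene type).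

Four labelled atoms take part: C7 and C3 come from tert-butylketene, C1 and O2 from bromoketene. Two bonds form. C7-C1 is a new carbon-carbon bond, and it joins the carbon bearing the tert-butyl group to the central carbon of bromoketene. C3-O2 is a new carbon-oxygen bond, and it joins the central carbon of tert-butylketene to the oxygen of bromoketene. C7-C3 drops to a single bond. C1-O2 drops to a single bond.

The product is a four-membered ring of three carbons and one oxygen. Read round that ring, the atoms are C7, C3, O2 and C1, and C1 closes back on C7. C3 keeps the double bond to its own oxygen, which stands outside the ring as the carbonyl group of the lactone. O2 is now the ring oxygen, with single bonds to C3 and C1. C1 keeps its double bond to the carbon bearing the bromine, and this double bond also stands outside the ring, as the alkylidene group named in the class. C7 ends up with four different neighbours, the hydrogen, the tert-butyl group, C3 and C1, and is drawn as a stereocentre with one configuration. The bromine and the tert-butyl group stay on the carbons that bore them in the two ketenes.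

Counted from the complex of the two partners, the energies are electronic, at B3LYP-D3(BJ)/def2-SVP in the gas phase; how far a bond has come is measured by the share made of its change in Wiberg bond order from end to end of the path. This step's barrier is 17.9 kcal/mol and its reaction energy -30.0 kcal/mol. The saddle point in numbers: C7-C1 1.74 Å (bond order 0.63) and C3-O2 2.43 Å (bond order 0.12). At the saddle point the two forming bonds have come 38% of their way on the mean; its class, 251 steps computed alike, has a median of 33%, with eight of ten from 26% to 44%: this step lies inside that span. These steps split at their median reaction energy, -30.8 kcal/mol: the more downhill half has its saddle points at a median of 28%, the other half at 39%: in this class the bonds have come less far at the saddle points of the more downhill steps; this step is of the less downhill half. Three classes, computed alike and ordered by their median reaction energies, each with that median and, behind it, the median of how far the bonds have come at its saddle points: 233 steps of the kind a 1,3-dipolar cycloaddition of a diazo compound to an alkyne: -44.0 kcal/mol, 27%; this step's own class, 251 steps: -30.8 kcal/mol, 33%; 34 steps of the kind a [2+2] cycloreversion of a beta-lactam to an alkene and an isocyanate: +13.8 kcal/mol, 66%. Of every 100 steps of this step's class 97 have the bond in C7-C1's place further along at the saddle point, 0 the one in C3-O2's place, and in 3 the two are level or no call can be made; in this step C7-C1 is the further along.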